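`N#CC[CH:1]=[CH2:9].C1CCC([C:8](=[O:3])[O:6][OH:4])C1>>N#CC[C@@H:1]1[CH2:9][O:4]1.C1CCC([C:8]([OH:3])=[O:6])C1`

`N#CC[CH:1]=[CH2:9].Clc1ccc([C:8](=[O:3])[O:6][OH:4])cc1>>N#CC[C@H:1]1[CH2:9][O:4]1.Clc1ccc([C:8]([OH:3])=[O:6])cc1`

The two reactions drawn here belong to one class: read from left to right, each is an epoxidation of an alkene by a peracid (the Prilezhaev reaction).

One group is swapped between the two structures: the cyclopentyl member has a saturated ring of five carbons on the peracid, and the 4-chlorophenyl member has a benzene ring with a chlorine opposite the point of attachment. The partner in both is a terminal alkene with a cyano group at the far end of a short chain. Its double bond joins C1 and C9: C9 is a bare methylene end, and C1 carries the methylene that bears the cyano group. In each peracid, C8 is the carbonyl carbon, with O3 as its carbonyl oxygen, and O6 links it to O4, which carries H4.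

In both members, C9-O4 and C1-O4 form, and C9-C1 drops to a single bond. O4-O6 breaks, O4-H4 breaks and H4-O3 forms. C8-O3 drops to a single bond and O6-C8 rises to a double bond.

The changed group sits directly on C8. No bond to the group forms or breaks, and C8 itself gains no new partner, but its two neighbours O3 and O6 each hold a bond that forms or breaks. The products are an epoxide ring of C1, C9 and O4, with the cyano-bearing chain on C1, and the carboxylic acid of each member, where O3 now carries the former H4.

A gap is called only where it is larger than 1.0 kcal/mol; one set of geometries, from the gas phase, serves both media; every barrier below is an electronic energy at B3LYP-D3(BJ)/def2-SVP; a barrier means, for both members, the height above the separated molecules.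

In the gas phase the barrier is 15.8 kcal/mol for the cyclopentyl member and 14.9 kcal/mol for the 4-chlorophenyl member: the two lie 0.9 kcal/mol apart, too close to call.

The cyclopentyl member comes to a barrier of 14.4 kcal/mol in a conductor-like polarizable continuum model of acetonitrile, the 4-chlorophenyl member to one of 13.2 kcal/mol; between the two lies a gap of 1.2 kcal/mol, the 4-chlorophenyl member being the lower.

Set against the gas phase, the conductor-like model of acetonitrile moves the cyclopentyl member's barrier by -1.4 kcal/mol and the 4-chlorophenyl member's by -1.7 kcal/mol: the gap (the 4-chlorophenyl member's barrier less the cyclopentyl member's) goes from -0.9 kcal/mol to -1.2 kcal/mol and so moves by 0.3 kcal/mol.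

For the 539 pairs counted in this class, which 397 reactions make up, the median size of a barrier's move is 1.7 kcal/mol, that of a gap's move 0.5 kcal/mol; 1.3 kcal/mol or less holds for eight of ten gaps; 380 of the pairs have a gap that is called in the gas phase: in the conductor-like model of acetonitrile the order is kept in 320 of these, turned round in 3 and too close to call in 57; this pair is one of those counted.

As for a further pair of this class, the gap in the conductor-like model of acetonitrile is usually found within 1.3 kcal/mol of the gap in the gas phase; a single barrier is another matter: its median move, 1.7 kcal/mol, is at least twice the gap's, 0.5 kcal/mol; what is counted is how the change of medium carries through a pair, not the error of the continuum model.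

For this pair the gap's move is 0.3 kcal/mol: within the 1.3 kcal/mol of eight in ten; in the gas phase the two are too close to call; in the conductor-like model of acetonitrile the 4-chlorophenyl member has the lower barrier.

How often such an estimate holds was counted on some computed cases of the class; for further cases it may hold less often.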